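`C[C@H:5](c1ccoc1)[OH:7].C1C[C:3](=[O:4])C1>>C[C:5](c1ccoc1)=[O:7].C1C[CH:3]([OH:4])C1`

`C[C@H:5](c1ncco1)[OH:7].C1C[C:3](=[O:4])C1>>C[C:5](c1ncco1)=[O:7].C1C[CH:3]([OH:4])C1`

Read from left to right, both reactions drawn here are of one class: each is an uncatalysed transfer of two hydrogens from an alcohol to a carbonyl group.

The single change between the two structures is the ring on the alcohol. The 3-furyl member carries a furan ring, bonded through a ring carbon with a carbon neighbour on each side. The oxazol-2-yl member carries an oxazole ring, bonded through the ring carbon that lies between the ring nitrogen and the ring oxygen. Both rings have five atoms. In each member the alcohol is secondary: C5 bears a methyl group, the ring, H5 and the hydroxyl oxygen O7, and O7 holds H7. The partner in both is cyclobutanone, with C3 as its carbonyl carbon and O4 as its carbonyl oxygen. Its ring has four carbons. The bond changes are the same in both reactions: H5-C5 breaks and H5-C3 forms, O7-H7 breaks and H7-O4 forms. C5-O7 rises to a double bond, and C3-O4 drops to a single bond. The changed ring sits directly on C5, the carbon that gives up H5. The products are cyclobutanol, with the former H5 on C3 and the former H7 on O4, and a methyl ketone with C5 as its carbonyl carbon, still bonded to the furan ring in the 3-furyl member and to the oxazole ring in the oxazol-2-yl member.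

The barriers are given in electronic energy, in the gas phase; both members' barriers are counted from the separated molecules; two barriers that lie 1.0 kcal/mol or less apart count as too close to call; the energies at both levels rest on the geometries optimised at B3LYP-D3(BJ)/def2-SVP. The barriers at B3LYP-D3(BJ)/def2-SVP are 17.7 kcal/mol for the 3-furyl member and 21.5 kcal/mol for the oxazol-2-yl member; the 3-furyl member's is the lower by 3.8 kcal/mol. At B3LYP-D3(BJ)/def2-TZVP the barrier is 22.4 kcal/mol for the 3-furyl member and 26.4 kcal/mol for the oxazol-2-yl member; the gap is 4.0 kcal/mol, and the lower barrier is the 3-furyl member's. Set against B3LYP-D3(BJ)/def2-SVP, B3LYP-D3(BJ)/def2-TZVP moves the 3-furyl member's barrier by +4.7 kcal/mol and the oxazol-2-yl member's by +4.9 kcal/mol: the gap (the oxazol-2-yl member's barrier less the 3-furyl member's) goes from +3.8 kcal/mol to +4.0 kcal/mol and so moves by 0.2 kcal/mol. Across 251 counted pairs of 227 reactions in this class, the sizes of the moves have these medians: 5.5 kcal/mol for a barrier, 0.4 kcal/mol for a gap; for eight of ten gaps the move is 0.8 kcal/mol or less; 135 of the pairs have a gap that is called at B3LYP-D3(BJ)/def2-SVP: at B3LYP-D3(BJ)/def2-TZVP the order is kept in 103 of these, turned round in none and too close to call in 32; this pair is among those counted. Turning to a further pair of the class, the gap at B3LYP-D3(BJ)/def2-TZVP is estimated as the gap at B3LYP-D3(BJ)/def2-SVP, plus or minus 0.8 kcal/mol in eight cases of ten; the barriers themselves move at least twice as far: 5.5 kcal/mol in the median against 0.4 kcal/mol; none of these numbers says how accurate either level is. For this pair the gap's move is 0.2 kcal/mol: within the 0.8 kcal/mol that covers eight cases of ten; and the order stands: the lower barrier is the 3-furyl member's at B3LYP-D3(BJ)/def2-SVP and at B3LYP-D3(BJ)/def2-TZVP.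

How often such an estimate holds was counted on some computed cases of the class; for further cases it may hold less often.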